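`C[N+:5](C)([O-:7])[CH2:1][CH2:8]C(F)(F)F`

What happens to the atoms of this amine oxide as it becomes the two molecules on the product side?

Two methyl groups and the formally negative O7 sit on the formally positive N5, and the trifluoromethyl group sits on C8, the carbon next to C1. The step as drawn is `C[N+:5](C)([O-:7])[CH2:1][CH2:8]C(F)(F)F>>C[N:5](C)[OH:7].FC(F)(F)[CH:8]=[CH2:1]`. As drawn, from left to right, this step is a Cope elimination.

On the reactant side stands one molecule, the amine oxide `C[N+](C)([O-])CCC(F)(F)F`. On the product side stand two molecules: the hydroxylamine `CN(C)O` and the alkene `C=CC(F)(F)F`, a trifluoromethyl-bearing alkene with a methylene end.

One bond is new on the product side: H8-O7 forms. Two bonds are gone: H8-C8 breaks, and C1-N5 breaks. Each of the two neighbouring carbons gives up one bond, H8 from C8 and N5 from C1, and C8-C1 rises to a double bond. The unit that parts from C1 is also the one that takes up the hydrogen: N5 and O7 depart as a pair, and H8 ends on O7. N5 and O7 carry formal charges on the reactant side and none on the product side, where the hydroxylamine and the alkene are both neutral.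

Each reaction energy is the difference between the separate, relaxed molecules of the two sides: what the product side has, less what the reactant side has; the geometries, the harmonic frequencies and the energies all come from one level, B3LYP-D3(BJ)/def2-SVP in the gas phase; the class is one in which one molecule becomes two; free energies are for ideal gases at 298.15 K, each species at 1 atm. The electronic reaction energy of this step, 10.2 kcal/mol, becomes -6.3 kcal/mol in free energy: the correction amounts to -16.5 kcal/mol. -13.5 kcal/mol is the entropy term by itself: splitting one molecule into two trades vibration for translation and rotation; zero-point energy and thermal enthalpy make up the other -3.0 kcal/mol of the correction. Over all 8,144 computed steps in which one molecule becomes two, whatever their class, none larger than 24 non-hydrogen atoms, the corrections centre on a median of -15.1 kcal/mol, with four in five between -17.1 kcal/mol and -13.3 kcal/mol; a step of an unknown class can go by this: take 15.1 kcal/mol off its electronic reaction energy, give or take 2.0 kcal/mol. The margin is too narrow for some kinds of splitting, though, which take off about 18 kcal/mol. Within the class, over 66 counted steps, the correction has its median at -17.1 kcal/mol; -18.4 kcal/mol to -16.2 kcal/mol holds four of five; this step lies inside that range. The class's rule gives a further step's reaction energy in free energy as its electronic reaction energy less 17.1 kcal/mol, give or take 1.3 kcal/mol (how far that range reaches from its median); both margins are on the correction between the two kinds of energy, neither on the level's own error. Worked on this step, the rule by the count of molecules gives -4.9 kcal/mol; computed: -6.3 kcal/mol; 1.4 kcal/mol apart, inside the count's margin of 2.0 kcal/mol. The class's rule, worked likewise: 10.2 kcal/mol less 17.1 kcal/mol gives -6.9 kcal/mol, 0.6 kcal/mol from the computed -6.3 kcal/mol, inside the class's margin of 1.3 kcal/mol; the nearer estimate is the class's.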